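What barrier and what reaction energy does each level of theory give for the step `C[N:1]=[N+:9]=[N-:4].Clc1cccc([C:6]#[CH:3])c1>>C[n:1]1[n:9][n:4][c:6](-c2cccc(Cl)c2)[cH:3]1`? At the saddle point the reacting atoms form a ring of five atoms: N1, N9, N4, C6 and C3. The methyl group stands on N1 of `C[N:1]=[N+:9]=[N-:4]`, the chlorophenyl group stands on C6 of `[CH:3]#[C:6]c1cccc(Cl)c1`, and C3 carries the terminal hydrogen. Two bonds form, N1-C3 and N4-C6, and the product `Cn1cc(-c2cccc(Cl)c2)nn1` holds a five-membered ring of three nitrogens and two carbons. The step drawn here, read from left to right, is a 1,3-dipolar cycloaddition of an azide to an alkyne.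

The saddle point and the minima on both sides were optimised at B3LYP-D3(BJ)/def2-SVP, and every other level named here is a single point on those structures. How high is the barrier at the geometry's own level, and what energy separates the two sides? Here the level is B3LYP-D3(BJ)/def2-SVP in the gas phase, energies are told in electronic energy and a barrier is measured from the separated molecules, save where something else is named. The calculation gives a 14.7 kcal/mol barrier above the separated molecules, in electronic energy at B3LYP-D3(BJ)/def2-SVP in the gas phase. The step comes with a reaction energy of -76.5 kcal/mol between the separate, relaxed molecules of the two sides, in electronic energy at B3LYP-D3(BJ)/def2-SVP in the gas phase.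

What does a change of basis set alone give? One such level yields a 13.9 kcal/mol barrier above the separated molecules, in electronic energy at B3LYP-D3(BJ)/6-31G(d)//B3LYP-D3(BJ)/def2-SVP in the gas phase. For the two sides it has a reaction energy of -77.4 kcal/mol between the separate, relaxed molecules of the two sides, in electronic energy at B3LYP-D3(BJ)/6-31G(d)//B3LYP-D3(BJ)/def2-SVP in the gas phase. From B3LYP-D3(BJ)/def2-SVP to B3LYP-D3(BJ)/6-31G(d)//B3LYP-D3(BJ)/def2-SVP the barrier, counted from the separated molecules, moves by 0.8 kcal/mol: the two values count as about the same; both barriers are in electronic energy in the gas phase. A further basis set brings an 18.4 kcal/mol barrier above the separated molecules, in electronic energy at B3LYP-D3(BJ)/def2-TZVP//B3LYP-D3(BJ)/def2-SVP in the gas phase. Beside it stands a reaction energy of -68.2 kcal/mol between the separate, relaxed molecules of the two sides, in electronic energy at B3LYP-D3(BJ)/def2-TZVP//B3LYP-D3(BJ)/def2-SVP in the gas phase. From B3LYP-D3(BJ)/def2-SVP to B3LYP-D3(BJ)/def2-TZVP//B3LYP-D3(BJ)/def2-SVP the barrier, counted from the separated molecules, rises by 3.7 kcal/mol; both barriers are in electronic energy in the gas phase.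

What does another functional give on the basis set of the geometry? Here the calculation arrives at a 14.4 kcal/mol barrier above the separated molecules, in electronic energy at PBE0-D3(BJ)/def2-SVP//B3LYP-D3(BJ)/def2-SVP in the gas phase. The step then carries a reaction energy of -86.1 kcal/mol between the separate, relaxed molecules of the two sides, in electronic energy at PBE0-D3(BJ)/def2-SVP//B3LYP-D3(BJ)/def2-SVP in the gas phase. From B3LYP-D3(BJ)/def2-SVP to PBE0-D3(BJ)/def2-SVP//B3LYP-D3(BJ)/def2-SVP the barrier, counted from the separated molecules, moves by 0.3 kcal/mol: the two values count as about the same; both barriers are in electronic energy in the gas phase. Its partner level with the other basis set comes to a 17.6 kcal/mol barrier above the separated molecules, in electronic energy at PBE0-D3(BJ)/def2-TZVP//B3LYP-D3(BJ)/def2-SVP in the gas phase. With it goes a reaction energy of -79.5 kcal/mol between the separate, relaxed molecules of the two sides, in electronic energy at PBE0-D3(BJ)/def2-TZVP//B3LYP-D3(BJ)/def2-SVP in the gas phase. From B3LYP-D3(BJ)/def2-SVP to PBE0-D3(BJ)/def2-TZVP//B3LYP-D3(BJ)/def2-SVP the barrier, counted from the separated molecules, rises by 2.9 kcal/mol; both barriers are in electronic energy in the gas phase.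

One more functional remains, again on the basis set of the geometry. It gives an 18.5 kcal/mol barrier above the separated molecules, in electronic energy at ωB97X-D/def2-SVP//B3LYP-D3(BJ)/def2-SVP in the gas phase. It pairs this with a reaction energy of -83.5 kcal/mol between the separate, relaxed molecules of the two sides, in electronic energy at ωB97X-D/def2-SVP//B3LYP-D3(BJ)/def2-SVP in the gas phase. From B3LYP-D3(BJ)/def2-SVP to ωB97X-D/def2-SVP//B3LYP-D3(BJ)/def2-SVP the barrier, counted from the separated molecules, rises by 3.8 kcal/mol; both barriers are in electronic energy in the gas phase.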